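The forecaster could see the two drawn structures, the list of bonds that change, and the question asked; no energy, no length and no frequency from the calculation was available to it. The reactant is `C[C:2](=O)/[N+:6]([O-:3])=[N:1]\O` and the product is `C[C:2](=O)[O:3]/[N:6]=[N:1]/O`. In the reactant the acetyl carbon C2 is bonded to N6, which bears a formal positive charge, and the oxide oxygen O3 on that same nitrogen bears a formal negative charge. In the product C2 is bonded to O3 and no formal charges are drawn. Two bonds are therefore exchanged in the drawing. C2-O3 forms. C2-N6 breaks. The atoms C2, N6 and O3 make up a ring of three atoms while the acetyl group moves from one neighbour to the other. The methyl group on C2 and the hydroxyl group on N1 are drawn unchanged on both sides.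

From these structures the forecaster reasoned that the step is an acyl shift from nitrogen to the adjacent oxygen. It reasoned that the negatively charged oxygen would attack the carbonyl carbon much as a nucleophile adds to a carbonyl group. The bond from the acetyl carbon to nitrogen was thought to be weakened already by the positive charge on that nitrogen. The forecaster argued that the product should be strongly stabilised, since the formal charges vanish and the acetyl group ends on oxygen. On that ground it expected a transition state that comes early. The breaking bond should then be only moderately stretched, and the forming bond should still be long. For the barrier the forecaster thought that the small ring would cost energy. It reasoned that the cancelling of charge and the short way for the oxygen would keep the cost moderate.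

The calculation locates one saddle point for the shift, with a single imaginary frequency of 410i cm-1. Its geometry shows 1.84 Å for C2-O3 and 1.73 Å for C2-N6 at the transition state. For reference, the calculation gives C2-N6 measuring 1.54 Å at the reactant end of the path, and C2-O3 measuring 1.39 Å at the product end of the path. As to the course of the shift, the path runs in one stage, and along the path C2-N6 and C2-O3 change together. The motion at the saddle point can be divided between the two bonds: C2-O3 makes up 70% of the stretching of the two forming and breaking bonds in the imaginary mode.

The next question is how far the electronic change has gone at that geometry. In what comes next, by bond order is meant the Wiberg bond order in the IAO basis, by charge the IAO charge, at B3LYP-D3(BJ)/def2-SVP. The calculation gives C2-O3 with a bond order of 0.37 at the transition state and C2-N6 with a bond order of 0.46. Expressed as progress, the two forming and breaking bonds have made 35% of their change in bond order on average. The charges speak to the cancelling of the drawn formal charges. For the nitrogen the calculation gives a charge of 0.33 e on N6 at the reactant end of the path and a charge of 0.17 e on N6 at the transition state. For the oxygen it gives a charge of -0.42 e on O3 at the reactant end of the path and a charge of -0.40 e on O3 at the transition state.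

The energies remain. For these, the level is ωB97M-V/def2-TZVP//B3LYP-D3(BJ)/def2-SVP in the gas phase and the energies are given in electronic energy, unless something else is named; a barrier is counted from the minimum at the reactant end of the path. The calculation gives a barrier of 20.3 kcal/mol in electronic energy above the minimum at the reactant end of the path at ωB97M-V/def2-TZVP//B3LYP-D3(BJ)/def2-SVP in the gas phase. For the whole step it gives a reaction energy of -24.4 kcal/mol in electronic energy between the minima at the two ends of the path at ωB97M-V/def2-TZVP//B3LYP-D3(BJ)/def2-SVP in the gas phase. The choice of functional can be judged on one geometry: the same saddle point gives a barrier in electronic energy above the minimum at the reactant end of the path in the gas phase of 22.3 kcal/mol at B3LYP-D3(BJ)/def2-SVP, 21.1 kcal/mol at M06-2X/def2-TZVP and 20.3 kcal/mol at ωB97M-V/def2-TZVP.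

The guesses can now be taken one at a time. On the height of the saddle point, the blind forecast of 22.0 kcal/mol for the barrier in electronic energy above the minimum at the reactant end of the path at ωB97M-V/def2-TZVP//B3LYP-D3(BJ)/def2-SVP in the gas phase came out 1.7 kcal/mol too high, which counts as a hit. On the forming bond, the blind forecast of 1.95 Å for C2-O3 at the transition state came out 0.11 Å too long, which counts as a hit. On the breaking bond, the forecast of 1.75 Å for C2-N6 came out 0.02 Å too long, which counts as a hit. On the place of the saddle point along the path, the blind forecast that the transition state would be early holds: the transition state is early.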